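Question: how does the formyl group of `[H]/N=C(\C=O)C(=C)N` travel to the methylene end to give `N=C=C(N)CC=O`, and where along the path does the energy peak?

Start with the structures as drawn. In the labelled reactant `[H]/N=[C:7](\[CH:1]=O)[C:3](N)=[CH2:5]`, C7 is an imine carbon that carries the formyl carbon C1 and is joined to C3. C3 bears an amino group and is double-bonded to the terminal methylene carbon C5. In the labelled product `N=[C:7]=[C:3](N)[CH2:5][CH:1]=O`, the formyl carbon sits on C5, which is now a saturated methylene, and C7 stands between its nitrogen and C3 with a double bond on either side. So the bond C1-C5 forms, the bond C7-C1 breaks, C7-C3 rises to a double bond and C3-C5 drops to a single bond. The reacting atoms C1, C7, C3 and C5 make up a ring of four atoms at the transition state.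

From the structures alone, the forecaster reasoned that the migrating carbon would have to stay in contact with the three-carbon framework throughout, so that the path should cross a single saddle with no intermediate. The forecaster argued that a carbon bridging both termini would be poorly placed to bond to either, and that the saddle should carry charge separation. It reasoned that neither the amino group on the middle carbon nor the imine nitrogen would bring relief, so a costly passage was expected. The forecaster judged that the conjugated reactant should lie below a product with a detached aldehyde. From this it expected a transition state near the product end, and it thought that the old bond would be largely gone there while the new one would still be closing.

Now follow the path. Two conventions are needed: what follows is electronic energy at B3LYP-D3(BJ)/def2-SVP in the gas phase wherever nothing else is named, with each barrier counted from the minimum at the reactant end of the path, and by bond order is meant the Wiberg bond order in the IAO basis, by charge the IAO charge.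

Look at the distance between the formyl carbon and the methylene end, and at the bond that still ties the formyl carbon to the imine carbon: 25% into the stretch of the path in which the bonds change, the electronic energy at B3LYP-D3(BJ)/def2-SVP in the gas phase stands at 32.5 kcal/mol above the minimum at the reactant end of the path; C1-C5 is 2.37 Å long (bond order 0.12), C7-C1 is 1.56 Å long (0.89).

Where is the top of the path? In the calculation, the transition state lies at 61% of the stretch of the path in which the bonds change. The climb comes out as a 60.0 kcal/mol barrier in electronic energy above the minimum at the reactant end of the path at B3LYP-D3(BJ)/def2-SVP in the gas phase. A single-point energy on the same geometries yields a 57.8 kcal/mol barrier in electronic energy above the minimum at the reactant end of the path at ωB97M-V/def2-TZVP//B3LYP-D3(BJ)/def2-SVP in the gas phase. Against this height, the blind forecast of 46.0 kcal/mol for the barrier in electronic energy above the minimum at the reactant end of the path at B3LYP-D3(BJ)/def2-SVP in the gas phase was 14.0 kcal/mol too low. As to the place of the saddle, the blind forecast that the transition state would be late does not hold: judged by how far the bond changes have come, the transition state is central.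

How do the two bonds stand relative to each other? C1-C5 is half changed at 54% of the stretch of the path in which the bonds change, and C7-C1 is half changed at 65% of that stretch. C1-C5 is further along than C7-C1 at the transition state. The sequence: the blind forecast that C7-C1 would change before C1-C5 along the path has the numbers leaning against it: they put C1-C5 ahead, though not by enough on every measure for a firm call.

What remains is the product end, with the same two distances to inspect: 100% into the stretch of the path in which the bonds change, the electronic energy at B3LYP-D3(BJ)/def2-SVP in the gas phase stands at 34.0 kcal/mol above the minimum at the reactant end of the path; C1-C5 is 1.53 Å long (bond order 0.95), C7-C1 is 2.40 Å long (0.08).

The blind forecast that the path would run in one stage holds: the path has a single stage.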